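Looking at `C/[N+:5]([CH2-:1])=[CH:8]/C.CO[CH:4]=[CH2:6]>>CO[C@@H:4]1[CH2:1][N:5](C)[C@@H:8](C)[CH2:6]1`, the forecaster thought of the ylide as the electron-rich component that would give from its filled frontier orbital. The step drawn here, read from left to right, is a 1,3-dipolar cycloaddition of an azomethine ylide to an alkene. Partner A is `[CH2-:1]/[N+:5](C)=[CH:8]\C`, which bears C1, N5 and C8, and partner B is `[CH2:6]=[CH:4]OC`, which bears C4 and C6.

Let us read the drawing slowly before we go on. Partner A has a bare methylene end at C1, a methyl group on N5 and a methyl group on C8. N5 bears the formal positive charge in partner A, and C1 bears the formal negative charge. Partner B has its methoxy group on C4, and C6 is the bare end of that double bond. The two new bonds are C8-C6 and C1-C4, and C8-N5 and C6-C4 each drop to a single bond. The product ring has five atoms: C1, N5, C8, C6 and C4. In the product N5 is a neutral ring nitrogen with its methyl group, and the methoxy group stays on C4.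

The forecaster expected that filled orbital to have its largest lobe on C1. C8 should carry the smaller lobe. The forecaster reasoned that oxygen lone-pair donation would make C6 the electron-rich end of partner B. The empty orbital of partner B should sit mainly on C4. The forecaster concluded that the pairing of C1 with C4 would be the main orbital interaction. C1-C4 should then be the shorter of the two forming bonds at the transition state. The forecaster expected C8-C6 to be noticeably longer because the methyl group on C8 would benefit less from overlap. The forecaster judged that both partners would be electron-rich. The donor-acceptor gap should then not be small. The forecaster expected the intrinsic reactivity of the ylide to carry the step. The forecaster pictured a transition state at a central position on the path.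

Now we leave the drawing and take up the saddle point. The calculation locates it with a single imaginary frequency of 375i cm-1. The optimised structure has a C8-C6 distance of 2.36 Å at the transition state. The forecast of 2.48 Å for C8-C6 is 0.12 Å longer than the calculated value and counts as a hit. On the other side of the ring we find a C1-C4 distance of 2.50 Å. The forecast of 2.22 Å for C1-C4 is 0.28 Å shorter than the calculated value. The guess that C1-C4 would be the shorter forming bond and C8-C6 the longer does not hold. For the scale of these distances, the path ends at a C8-C6 distance of 1.53 Å at the product end of the path and a C1-C4 distance of 1.55 Å.

How far have the bonds come by this point? In what comes, charges are IAO charges and bond orders are Wiberg bond orders in the IAO basis, at B3LYP-D3(BJ)/def2-SVP. The two forming bonds stand with C8-C6 with a bond order of 0.29 at the transition state and C1-C4 with a bond order of 0.28. Inside the partners we have C8-N5 with a bond order of 1.32, C6-C4 with a bond order of 1.58 and C1-N5 with a bond order of 1.27. C8-C6 has covered 28% of the way to its product bond order, and C1-C4 has covered 27% of the way to its product bond order. On average the two forming bonds stand at 28% of their change in bond order. The calculation assigns a synchronicity of 0.98 at the transition state. C8-C6 and C1-C4 are about equally far along at the transition state. On the look of the transition state, the blind forecast that the transition state would be central does not hold: this is an early transition state.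

What about the charge between the partners? Partner A has given up 0.11 e of charge at the transition state, and partner B has taken up 0.11 e of charge at the transition state. Let us set the frontier orbitals beside that. On one side we have the HOMO of partner A at -4.1 eV at B3LYP-D3(BJ)/def2-SVP and the LUMO of partner A at 0.2 eV at B3LYP-D3(BJ)/def2-SVP. On the other we have the HOMO of partner B at -6.1 eV at B3LYP-D3(BJ)/def2-SVP and the LUMO of partner B at 0.7 eV at B3LYP-D3(BJ)/def2-SVP. The gap from the HOMO of partner B to the LUMO of partner A at B3LYP-D3(BJ)/def2-SVP, 6.3 eV, is larger than the gap from the HOMO of partner A to the LUMO of partner B at B3LYP-D3(BJ)/def2-SVP, 4.8 eV.

We come to the energies, and we take them slowly. Unless something else is named, barriers are counted from the complex of the two partners and given in free energy (low modes after Grimme, 1 M), in the gas phase, at ωB97M-V/def2-TZVP//B3LYP-D3(BJ)/def2-SVP. The path has a single stage, and between its ends the calculation places a reaction energy of -58.0 kcal/mol at ωB97M-V/def2-TZVP//B3LYP-D3(BJ)/def2-SVP in the gas phase, in free energy (low modes after Grimme, 1 M), between the minima at the two ends of the path. The surrounding medium deserves a word before the height of the climb. At B3LYP-D3(BJ)/def2-SVP, in electronic energy, the SMD (solvation model based on density) continuum model of toluene in place of the gas phase raises the barrier, counted from the separated molecules, by 1.2 kcal/mol. At B3LYP-D3(BJ)/def2-SVP, in electronic energy, the SMD (solvation model based on density) continuum model of acetonitrile in place of the gas phase raises the barrier, counted from the separated molecules, by 2.0 kcal/mol.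

Now we turn to the height of the climb itself. One set of structures, the saddle point and the minima on both sides as optimised at B3LYP-D3(BJ)/def2-SVP, gives a barrier in free energy (low modes after Grimme, 1 M) above the complex of the two partners in the gas phase of 9.8 kcal/mol at B3LYP-D3(BJ)/def2-SVP, 10.7 kcal/mol at M06-2X/6-311+G(d,p), 11.9 kcal/mol at ωB97X-D/6-311+G(d,p), 11.2 kcal/mol at ωB97X-D/def2-SVP and 11.6 kcal/mol at ωB97M-V/def2-TZVP. The blind forecast of 23.5 kcal/mol for the barrier in free energy (low modes after Grimme, 1 M) above the complex of the two partners at ωB97M-V/def2-TZVP//B3LYP-D3(BJ)/def2-SVP in the gas phase lies 11.9 kcal/mol over the calculated value.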